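The bonds to be made and broken are read off the labelled reaction `N#C[c:3]1[cH:6][cH:7]o[cH:8]1.C[N:2]=[O:4]>>C[N:2]1[C@H:7]2O[C@H:8]([C:3](C#N)=[CH:6]2)[O:4]1`. The step drawn here, read from left to right, is a hetero-Diels-Alder reaction of a diene with a heterodienophile. The diene is `N#C[c:3]1[cH:6][cH:7]o[cH:8]1`, a furan ring with the cyano group on C3. Its ring oxygen links the two end carbons, C7 and C8, each of which bears one hydrogen; C6, the other inner carbon, bears one hydrogen as well, and C3 is bonded to C8 while C6 is bonded to C7. The heterodienophile is `C[N:2]=[O:4]`, nitrosomethane, with a nitrogen-oxygen double bond between N2, which carries the methyl group, and O4. C7-N2 forms as a new bond, and C8-O4 forms as a new bond. C6-C3 rises to a double bond. C7-C6 drops to a single bond, C3-C8 drops to a single bond, and N2-O4 drops to a single bond. At the saddle point the reacting atoms form a ring of six atoms, in the endo shape. The product `C[N:2]1[O:4][C@@H:8]2O[C@H:7]1[CH:6]=[C:3]2C#N` is bicyclic, and the ring oxygen bridges C7 and C8: C7 now bears N2, C8 bears O4, and the cyano group stands on the new double bond. B3LYP-D3(BJ)/def2-SVP for energies, geometries and harmonic frequencies alike, ideal gases at 298.15 K and 1 atm each; in this class two molecules meet at the saddle point, and barriers count from the separated molecules. Three terms lead from the electronic barrier to the free energy of activation: zero-point energy, thermal enthalpy, and minus the temperature times the entropy, each as a change. This step has an electronic barrier of 15.6 kcal/mol; in free energy it stands at 30.9 kcal/mol: a correction of +15.3 kcal/mol. +14.2 kcal/mol is the entropy term by itself: where two molecules moved and turned freely, one unit does so at the saddle point, and the rest has become vibration. In the 630 steps counted for this class the median correction is +15.1 kcal/mol, four in five from +14.2 kcal/mol to +15.9 kcal/mol; this step's correction lies inside that range. An estimate for a further step of the class: its electronic barrier and 15.1 kcal/mol on top, give or take 0.9 kcal/mol; at least four counted steps in five bear that out. This step's own sum, 30.7 kcal/mol, misses the computed 30.9 kcal/mol by 0.2 kcal/mol: inside the margin.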